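What happens between this azine and this alkene, and what barrier does the step have?

Start with what sits on the reacting atoms in the drawing: `[cH:2]1[cH:9][n:3][n:11][cH:4][n:10]1.CC(=O)N[C:5](C)=[CH2:7]>>CC(=O)N[C@@:5]1(C)[C@H:4]2[N:11]=[N:3][C@H:9]([CH:2]=[N:10]2)[CH2:7]1`. The step drawn here, read from left to right, is a Diels-Alder reaction of an azine with an alkene.

The azine `[cH:2]1[cH:9][n:3][n:11][cH:4][n:10]1` is a six-membered ring of three nitrogens, N3, N11 and N10, and three carbons, C2, C9 and C4. Each of these carbons bears one hydrogen and no other group. N3 and N11 are neighbours. C4 stands between N11 and N10, C9 stands between N3 and C2, and C2 is also joined to N10. Two ring atoms separate C4 from C9 on either path round the ring.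

The alkene `[CH2:7]=[C:5](C)NC(C)=O` has its double bond between C5 and C7. C7 is a methylene end with two hydrogens. C5 bears a methyl group and an amide nitrogen that carries one hydrogen and an acetyl group. The bonds of the acetyl group stay as drawn on both sides of the reaction.

Two bonds form, C9-C7 and C4-C5. C7-C5 drops to a single bond. In the ring, C9-N3, N11-C4, C2-C9 and C4-N10 each drop to a single bond, while N3-N11 and C2-N10 each rise to a double bond.

What is new in the product `CC(=O)N[C@:5]1(C)[CH2:7][C@H:9]2[CH:2]=[N:10][C@@H:4]1[N:11]=[N:3]2` is a bicyclic skeleton: C4 and C9 are its bridgeheads, linked through N11 and N3, through N10 and C2, and through C5 and C7. C4 and C9 each bear a hydrogen and three ring bonds, and C5 bears its methyl group and amide nitrogen beside two ring bonds.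

The geometries come from B3LYP-D3(BJ)/def2-SVP; the barriers, electronic energies in the gas phase, count from the separated molecules. This step's barrier is 15.9 kcal/mol at B3LYP-D3(BJ)/def2-SVP and 21.1 kcal/mol at ωB97M-V/def2-TZVP: it moves by +5.2 kcal/mol. The class's own record, 221 steps computed alike: a median move of +4.2 kcal/mol, eight of ten from +3.2 kcal/mol to +6.0 kcal/mol: this step lies inside that span. In eight of ten or more of these steps the class's median, added to the barrier at B3LYP-D3(BJ)/def2-SVP, gave the barrier at ωB97M-V/def2-TZVP to within 1.8 kcal/mol: on a next step of the class computed alike allow for that much. For this step the sum is 20.1 kcal/mol and the barrier at ωB97M-V/def2-TZVP 21.1 kcal/mol: 1.0 kcal/mol apart, within the allowance.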